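`CC(=O)O[C@@:1](C)([CH2:5][CH:6]=[CH2:4])[CH:8]=[CH2:3]`

Bonds to start with. C4-C3 forms. C5-C1 breaks. That is the core of the step, and I write the whole thing down to keep the labels straight: `CC(=O)O[C@@:1](C)([CH2:5][CH:6]=[CH2:4])[CH:8]=[CH2:3]>>CC(=O)O/[C:1](C)=[CH:8]/[CH2:3][CH2:4][CH:6]=[CH2:5]`.

Now I read the reactant, `CC(=O)O[C@@:1](C)([CH2:5][CH:6]=[CH2:4])[CH:8]=[CH2:3]`. C1 is the carbon that bears the acetate oxygen, a methyl group, the allyl arm and the vinyl arm. The allyl arm runs C5, C6, C4. The vinyl arm runs C8, C3. The two free ends are C4 and C3, both terminal methylene carbons. These are the atoms that have to meet.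

What goes along with that? C6-C5 rises to a double bond. C1-C8 rises to a double bond. C4-C6 drops to a single bond. C8-C3 drops to a single bond. I check the product, `CC(=O)O/[C:1](C)=[CH:8]/[CH2:3][CH2:4][CH:6]=[CH2:5]`. The acetate oxygen now stands on a double-bonded C1, and a terminal alkene sits at C6 and C5. Good, the bookkeeping closes.

Next the saddle point. The reacting atoms are C1, C8, C3, C4, C6 and C5. At the saddle point they form a ring of six atoms, and the optimised structure has the boat shape. The geometries of the saddle point and of the minima on both sides come from B3LYP-D3(BJ)/def2-SVP in the gas phase. Every other level is a single point on those geometries.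

I need an energy now, and a convention for it: energies are given in electronic energy at B3LYP-D3(BJ)/def2-SVP in the gas phase, unless something else is named, and a barrier is counted from the reactant at its lowest located minimum.

How high is the climb at the geometry's own level? The search ends with a 41.2 kcal/mol barrier in electronic energy above the reactant at its lowest located minimum at B3LYP-D3(BJ)/def2-SVP in the gas phase. And what is left across the step? The two sides are separated by a reaction energy of -1.7 kcal/mol in electronic energy between the separate, relaxed molecules of the two sides at B3LYP-D3(BJ)/def2-SVP in the gas phase.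

How far does the number differ from level to level? I take the same functional with the other basis set as my next stop. In electronic energy in the gas phase, the change from B3LYP-D3(BJ)/def2-SVP to B3LYP-D3(BJ)/def2-TZVP//B3LYP-D3(BJ)/def2-SVP lowers the barrier, counted from the reactant at its lowest located minimum, by 1.1 kcal/mol. The reaction energy there is a reaction energy of -2.1 kcal/mol in electronic energy between the separate, relaxed molecules of the two sides at B3LYP-D3(BJ)/def2-TZVP//B3LYP-D3(BJ)/def2-SVP in the gas phase.

Now the other names, one by one. In electronic energy in the gas phase, the change from B3LYP-D3(BJ)/def2-SVP to PBE0-D3(BJ)/def2-TZVP//B3LYP-D3(BJ)/def2-SVP raises the barrier, counted from the reactant at its lowest located minimum, by 1.6 kcal/mol. Across the step I note a reaction energy of -2.8 kcal/mol in electronic energy between the separate, relaxed molecules of the two sides at PBE0-D3(BJ)/def2-TZVP//B3LYP-D3(BJ)/def2-SVP in the gas phase.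

On to the following one. In electronic energy in the gas phase, the change from B3LYP-D3(BJ)/def2-SVP to M06-2X/def2-TZVP//B3LYP-D3(BJ)/def2-SVP raises the barrier, counted from the reactant at its lowest located minimum, by 5.7 kcal/mol. For the two sides it yields a reaction energy of -0.8 kcal/mol in electronic energy between the separate, relaxed molecules of the two sides at M06-2X/def2-TZVP//B3LYP-D3(BJ)/def2-SVP in the gas phase.

One name remains. In electronic energy in the gas phase, the change from B3LYP-D3(BJ)/def2-SVP to ωB97X-D/6-311+G(d,p)//B3LYP-D3(BJ)/def2-SVP raises the barrier, counted from the reactant at its lowest located minimum, by 7.7 kcal/mol. Its value for the step is a reaction energy of -1.5 kcal/mol in electronic energy between the separate, relaxed molecules of the two sides at ωB97X-D/6-311+G(d,p)//B3LYP-D3(BJ)/def2-SVP in the gas phase.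

I set the barriers side by side to finish: with the saddle point and the minima on both sides kept as optimised at B3LYP-D3(BJ)/def2-SVP, the barrier in electronic energy above the reactant at its lowest located minimum in the gas phase comes to 41.2 kcal/mol at B3LYP-D3(BJ)/def2-SVP, 40.1 kcal/mol at B3LYP-D3(BJ)/def2-TZVP, 46.9 kcal/mol at M06-2X/def2-TZVP, 42.8 kcal/mol at PBE0-D3(BJ)/def2-TZVP and 48.9 kcal/mol at ωB97X-D/6-311+G(d,p).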